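Two bonds have to break in `O=[c:1]1[o:4][c:2](-c2ccc(Cc3ccccc3)cc2)[n:5][s:9]1>>O=[C:1]=[O:4].c1ccc(Cc2ccc([C:2]#[N+:5][S-:9])cc2)cc1`, C2-O4 and S9-C1, and no new bond forms between atoms that were apart. Reading the left side as a chemist reads any heterocycle, I see a five-membered ring made of C1, O4, C2, N5 and S9. C1 carries the ring's carbonyl oxygen, and C2 carries a phenyl ring with a benzyl group at its para position. On the right, C1 and O4 have left as carbon dioxide, and C1-O4 rises to a double bond. The other three ring atoms stay on the aryl group as an open chain, with C2-N5 drawn as a triple bond, a positive charge on N5 and a negative charge on S9.

As drawn, from left to right, this step is a loss of carbon dioxide from a 1,3,4-oxathiazol-2-one to a nitrile sulfide.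

The saddle point and the minima on both sides were optimised at B3LYP-D3(BJ)/def2-SVP, and every other level here is a single point on those geometries. Anyone planning around this step has two plain questions. How high is the barrier, and how far does that number differ from level to level? Energies are given in electronic energy at B3LYP-D3(BJ)/def2-SVP in the gas phase, unless something else is named, and a barrier is counted from the reactant at its lowest located minimum.

Take the shifts in turn, starting with the two levels that share a functional. For the opening level of that pair, set against B3LYP-D3(BJ)/def2-SVP, M06-2X/6-311+G(d,p)//B3LYP-D3(BJ)/def2-SVP raises the barrier, counted from the reactant at its lowest located minimum, by 4.1 kcal/mol, both in electronic energy in the gas phase. Its partner carries another basis set, and here set against B3LYP-D3(BJ)/def2-SVP, M06-2X/def2-TZVP//B3LYP-D3(BJ)/def2-SVP raises the barrier, counted from the reactant at its lowest located minimum, by 6.4 kcal/mol, both in electronic energy in the gas phase. The third level keeps the basis set of the geometry's own level and brings another functional: set against B3LYP-D3(BJ)/def2-SVP, ωB97X-D/def2-SVP//B3LYP-D3(BJ)/def2-SVP raises the barrier, counted from the reactant at its lowest located minimum, by 6.6 kcal/mol, both in electronic energy in the gas phase.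

What, then, are the barriers themselves for this one saddle point? With the saddle point and the minima on both sides kept as optimised at B3LYP-D3(BJ)/def2-SVP, the barrier in electronic energy above the reactant at its lowest located minimum in the gas phase comes to 33.5 kcal/mol at B3LYP-D3(BJ)/def2-SVP, 37.6 kcal/mol at M06-2X/6-311+G(d,p), 39.9 kcal/mol at M06-2X/def2-TZVP and 40.1 kcal/mol at ωB97X-D/def2-SVP.

The remaining question concerns the two ends of the step, the ring on one side and carbon dioxide with the open chain on the other. What energy lies between them? The geometry's own level gives a reaction energy of 14.5 kcal/mol in electronic energy between the separate, relaxed molecules of the two sides at B3LYP-D3(BJ)/def2-SVP in the gas phase. Next comes a reaction energy of 15.3 kcal/mol in electronic energy between the separate, relaxed molecules of the two sides at M06-2X/6-311+G(d,p)//B3LYP-D3(BJ)/def2-SVP in the gas phase. Its partner level gives a reaction energy of 17.1 kcal/mol in electronic energy between the separate, relaxed molecules of the two sides at M06-2X/def2-TZVP//B3LYP-D3(BJ)/def2-SVP in the gas phase. The third level gives a reaction energy of 18.6 kcal/mol in electronic energy between the separate, relaxed molecules of the two sides at ωB97X-D/def2-SVP//B3LYP-D3(BJ)/def2-SVP in the gas phase.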